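`CC[C:6]#[N+:9][CH2-:4].C[Si](C)(C)[C:5]#[CH:1]>>CC[C:6]1=[N:9][CH2:4][CH:1]=[C:5]1[Si](C)(C)C`

`CC[C:6]#[N+:9][CH2-:4].COc1ccc([C:5]#[CH:1])cc1>>CC[C:6]1=[N:9][CH2:4][CH:1]=[C:5]1c1ccc(OC)cc1`

Read from left to right, both reactions drawn here are of one class: each is a 1,3-dipolar cycloaddition of a nitrile ylide to an alkyne.

The single change between the two structures is the group on C5: a trimethylsilyl group in the trimethylsilyl member, a 4-methoxyphenyl group in the 4-methoxyphenyl member. The trimethylsilyl member has C5 bonded to silicon, which carries three methyl groups. The 4-methoxyphenyl member has C5 bonded to a carbon of a benzene ring, with the methoxy group para to that ring carbon. The other partner is the same in both reactions: a nitrile ylide with an ethyl group on C6, a formal positive charge on N9 and a formal negative charge on the methylene carbon C4. Its C6 is triple-bonded to N9, and N9 is singly bonded to C4. The alkyne in each member is terminal: C5 and C1 share the triple bond, and C1 carries a hydrogen. In both reactions two bonds form, C6-C5 and C4-C1, and none is drawn as breaking. C5-C1 is a triple bond in the alkyne and a double bond in the product. The changed group stands directly on an atom that gains a bond. Each product is a five-membered ring with one nitrogen atom, one carbon-nitrogen double bond and one carbon-carbon double bond. The ring runs C6, N9, C4, C1, C5: C6 keeps the ethyl group, C4 is a ring methylene, C1 keeps its hydrogen and C5 keeps the changed group.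

Which barrier is the lower is said only for gaps over 1.0 kcal/mol; the two barriers have the same kind of zero: the separated molecules; the level and the medium stay the same throughout: B3LYP-D3(BJ)/def2-SVP, in the gas phase; the geometries come from B3LYP-D3(BJ)/def2-SVP for both kinds of energy, the harmonic frequencies from the same level; to get the zero-point-corrected energy, the harmonic vibrations' zero-point energy is added to the electronic energy.

For the trimethylsilyl member the barrier in electronic energy is 2.4 kcal/mol, for the 4-methoxyphenyl member it is 5.2 kcal/mol; the trimethylsilyl member's is the lower by 2.8 kcal/mol.

The barriers in the zero-point-corrected energy are 3.4 kcal/mol for the trimethylsilyl member and 5.6 kcal/mol for the 4-methoxyphenyl member: the two lie 2.2 kcal/mol apart, and the trimethylsilyl member has the lower barrier.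

The change from electronic energy to the zero-point-corrected energy moves the trimethylsilyl member's barrier by +1.0 kcal/mol and the 4-methoxyphenyl member's by +0.4 kcal/mol; with its sign, as the 4-methoxyphenyl member's barrier less the trimethylsilyl member's, the gap reads +2.8 kcal/mol and then +2.2 kcal/mol: a move of 0.6 kcal/mol.

Among 136 counted pairs that 153 reactions of the class form, a single barrier moves by a median of 0.9 kcal/mol, the gap of a pair by a median of 0.2 kcal/mol, signs left aside; eight of ten gaps stay within 0.4 kcal/mol; 99 of the pairs have a gap that is called in electronic energy: in the zero-point-corrected energy the order is kept in 94 of these, turned round in none and too close to call in 5; the count takes in this pair too.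

Turning to a further pair of the class, the gap in the zero-point-corrected energy is estimated as the gap in electronic energy, plus or minus 0.4 kcal/mol in eight cases of ten; a single barrier is another matter: its median move, 0.9 kcal/mol, is at least twice the gap's, 0.2 kcal/mol; these numbers leave aside how near the harmonic treatment comes to the truth.

This pair's own move of the gap, 0.6 kcal/mol, lies beyond the 0.4 kcal/mol that covers eight cases of ten; the trimethylsilyl member has the lower barrier in electronic energy and in the zero-point-corrected energy alike: the order holds.

How often such an estimate holds was counted on some computed cases of the class; for further cases it may hold less often.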